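What sits at the reacting atoms, straight from the drawing: `O=C1CC[N+:3](=[CH2:4])[N-:8]1.C[C:2](C)=[CH2:1]>>C[C:2]1(C)[CH2:4][N:3]2CCC(=O)[N:8]2[CH2:1]1`. As drawn, from left to right, this step is a 1,3-dipolar cycloaddition of an azomethine imine to an alkene. In `[CH2:4]=[N+:3]1CCC(=O)[N-:8]1` a five-membered ring holds N3, N8, a carbonyl carbon and two ring methylene groups. N8 carries the formal minus charge and is bonded directly to the carbonyl carbon. N3 carries the formal plus charge and one ring methylene group, and it is double-bonded to the exocyclic carbon C4, which bears two hydrogens. The alkene `[CH2:1]=[C:2](C)C` has two different ends: C2 bears two methyl groups, C1 bears two hydrogens. Two bonds form: C4-C2 joins the methylene end of the azomethine imine to the dimethyl-substituted alkene carbon, and N8-C1 joins the negatively charged nitrogen to the terminal alkene carbon. C4-N3 drops to a single bond, and C2-C1 drops to a single bond. New in `C[C:2]1(C)[CH2:4][N:3]2CCC(=O)[N:8]2[CH2:1]1` is a five-membered ring of C2, C4, N3, N8 and C1, fused to the old ring at the nitrogen-nitrogen bond; C2 is now a quaternary carbon, and both formal charges are gone. Barriers from the separated molecules, in electronic energy, in the gas phase, on geometries optimised at B3LYP-D3(BJ)/def2-SVP. At B3LYP/def2-SVP this step's barrier is 19.0 kcal/mol, at B3LYP-D3(BJ)/def2-SVP 9.9 kcal/mol: a move by -9.1 kcal/mol. The median move among 339 steps of its class computed alike is -9.6 kcal/mol; the middle eight tenths reach from -10.8 kcal/mol to -8.3 kcal/mol: this step lies inside that span. The barrier at B3LYP-D3(BJ)/def2-SVP of a next step computed alike is estimated by its barrier at B3LYP/def2-SVP with the class's median added, give or take 1.3 kcal/mol: eight of ten or more of the steps counted came within the allowance. With nothing added this step's barriers at B3LYP/def2-SVP and at B3LYP-D3(BJ)/def2-SVP lie 9.1 kcal/mol apart; the sum with the median is 9.4 kcal/mol, 0.5 kcal/mol the distance left: within the allowance. This step belongs to the 339 steps counted.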